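In `[H]/[N:9]=[C:2](/C)[C@H:5](N)[O:1]O>>C[C@@:2]1([O:1]O)[NH:9][C@@H:5]1N`, a methyl group sits on C2, the carbon of the carbon-nitrogen double bond, and the neighbouring carbon C5 bears an amino group, one hydrogen and a hydroperoxy group attached through O1. In this step a carbon-nitrogen bond forms, a carbon-oxygen bond forms, a carbon-oxygen bond breaks and a carbon-nitrogen double bond becomes a single bond; the steps of its class, steps that start from one molecule, taken from a public data set and computed anew, all share this pattern of bonds between the same elements. Of a structure only the changing bonds, and which of them have an atom in common, decide on membership; 9 non-hydrogen atoms is the largest member's size. The reactant is an acyclic molecule in which C2 and C5 are joined by a single bond, and the double bond from C2 ends at N9, which bears one hydrogen. C5 is its one stereocentre as drawn. O1 is the inner oxygen of the hydroperoxy group, and the outer oxygen carries the hydroxyl hydrogen. In the step the hydroperoxy group changes carbon: C5-O1 breaks and C2-O1 forms. At N9 the change is a new bond to C5: C5-N9 forms, and C2-N9 drops to a single bond. Reactant and product are isomers. New in the product is a three-membered ring of C2, C5 and N9. C2 now bears the methyl group and the hydroperoxy group, C5 the amino group and one hydrogen, and N9 one hydrogen; C2 and C5 are both stereocentres as drawn. Geometries from B3LYP-D3(BJ)/def2-SVP; on them electronic energies in the gas phase, barriers from the minimum at the reactant end of the path. The barrier of this step: 50.1 kcal/mol at B3LYP/def2-SVP; 49.6 kcal/mol at B3LYP-D3(BJ)/def2-SVP; the move, -0.5 kcal/mol. Its class, 74 steps computed alike, has a median of -0.4 kcal/mol for that change, with eight of ten from -1.6 kcal/mol to +0.2 kcal/mol: this step lies inside that span. The class's median move is small, -0.4 kcal/mol, so it is the allowance that counts; take the barrier at B3LYP/def2-SVP of a next step computed alike and add the median of its class; the barrier at B3LYP-D3(BJ)/def2-SVP should lie within 1.2 kcal/mol of that: of the steps counted, eight of ten or more bear that out. This step's own barriers, 50.1 kcal/mol at B3LYP/def2-SVP and 49.6 kcal/mol at B3LYP-D3(BJ)/def2-SVP, differ by 0.5 kcal/mol; adding the median gives 49.7 kcal/mol and leaves 0.1 kcal/mol: within the allowance. This step belongs to the 74 steps counted.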